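`C[C@:9](C1CC1)([C:10](=[O:2])[O-:7])[N+:8](=[O:5])[O-:6]`

The central atom of the reactant is C9, a carbon that carries four different groups: a methyl group, a cyclopropyl ring, the carboxylate carbon C10 and the nitro nitrogen N8. C10 bears O2 and O7, and N8 bears O5 and O6. On the left side N8 has a formal positive charge, while O6 and O7 each have a formal negative charge, so the species is an anion. The step is drawn as `C[C@:9](C1CC1)([C:10](=[O:2])[O-:7])[N+:8](=[O:5])[O-:6]>>C/[C:9](C1CC1)=[N+:8](\[O-:5])[O-:6].[C:10](=[O:2])=[O:7]`. The step drawn here, read from left to right, is a loss of carbon dioxide from a nitroacetate anion. C10-C9 is the one bond that breaks, and C10 departs with O2 and O7 as carbon dioxide. O7-C10 rises to a double bond. C9-N8 rises to a double bond, and N8-O5 drops to a single bond. On the right side the formal negative charges stand on O5 and O6, and N8 keeps its positive charge.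

The forecaster reasoned that the nitro group would take up the electron pair left on C9. It reasoned that the two nitro oxygens would receive the developing negative charge smoothly. The forecaster thought that the cyclopropyl ring would lend a little extra stabilization to the developing double bond. The forecaster expected these effects to keep the barrier down. The forecaster assumed that the surrounding medium would stabilize the localized carboxylate of the reactant more than the delocalized anion of the product, and that this would raise the barrier somewhat. The forecaster argued that the new carbon dioxide should supply the driving force, and that the loss of one anion and the gain of another should largely cancel. It concluded that the reaction should run downhill in electronic energy.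

Here the level is ωB97M-V/def2-TZVP//B3LYP-D3(BJ)/ma-def2-SVP (with p functions on hydrogen) in a conductor-like polarizable continuum model of water, energies are told in electronic energy and a barrier is measured from the reactant at its lowest located minimum, save where something else is named; the geometries were optimised in that medium too. The climb to the saddle point comes out as a 19.5 kcal/mol barrier at ωB97M-V/def2-TZVP//B3LYP-D3(BJ)/ma-def2-SVP (with p functions on hydrogen) in a conductor-like polarizable continuum model of water, in electronic energy, above the reactant at its lowest located minimum. The blind forecast of 20.0 kcal/mol for the barrier in electronic energy above the reactant at its lowest located minimum at ωB97M-V/def2-TZVP//B3LYP-D3(BJ)/ma-def2-SVP (with p functions on hydrogen) in a conductor-like polarizable continuum model of water was 0.5 kcal/mol too high, which counts as a hit.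

Zero-point energy is the vibrational energy that a molecule keeps even at absolute zero. With this term the step has a 17.4 kcal/mol barrier at ωB97M-V/def2-TZVP//B3LYP-D3(BJ)/ma-def2-SVP (with p functions on hydrogen) in a conductor-like polarizable continuum model of water, in electronic energy with zero-point energy, above the reactant at its lowest located minimum. Enthalpy comes next, with a 17.8 kcal/mol barrier at ωB97M-V/def2-TZVP//B3LYP-D3(BJ)/ma-def2-SVP (with p functions on hydrogen) in a conductor-like polarizable continuum model of water, in enthalpy, above the reactant at its lowest located minimum. The passage to free energy leads to a 16.7 kcal/mol barrier at ωB97M-V/def2-TZVP//B3LYP-D3(BJ)/ma-def2-SVP (with p functions on hydrogen) in a conductor-like polarizable continuum model of water, in free energy (harmonic, 1 atm), above the reactant at its lowest located minimum. The treatment of the low modes brings a 16.9 kcal/mol barrier at ωB97M-V/def2-TZVP//B3LYP-D3(BJ)/ma-def2-SVP (with p functions on hydrogen) in a conductor-like polarizable continuum model of water, in free energy (low modes after Grimme, 1 atm), above the reactant at its lowest located minimum. The other standard state has a 16.7 kcal/mol barrier at ωB97M-V/def2-TZVP//B3LYP-D3(BJ)/ma-def2-SVP (with p functions on hydrogen) in a conductor-like polarizable continuum model of water, in free energy (harmonic, 1 M), above the reactant at its lowest located minimum. With that standard state and the low-mode treatment, the calculation reports a 16.9 kcal/mol barrier at ωB97M-V/def2-TZVP//B3LYP-D3(BJ)/ma-def2-SVP (with p functions on hydrogen) in a conductor-like polarizable continuum model of water, in free energy (low modes after Grimme, 1 M), above the reactant at its lowest located minimum.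

The path ends with an 11.6 kcal/mol reaction energy at ωB97M-V/def2-TZVP//B3LYP-D3(BJ)/ma-def2-SVP (with p functions on hydrogen) in a conductor-like polarizable continuum model of water, in electronic energy, between the minima at the two ends of the path. It also carries an 8.7 kcal/mol reaction energy at B3LYP-D3(BJ)/ma-def2-SVP (with p functions on hydrogen) in a conductor-like polarizable continuum model of water, in electronic energy, between the minima at the two ends of the path. Full separation brings a 15.0 kcal/mol reaction energy at ωB97M-V/def2-TZVP//B3LYP-D3(BJ)/ma-def2-SVP (with p functions on hydrogen) in a conductor-like polarizable continuum model of water, in electronic energy, between the separate, relaxed molecules of the two sides. As for the energy of the whole step, the blind forecast of -6.0 kcal/mol for the reaction energy in electronic energy between the separate, relaxed molecules of the two sides at ωB97M-V/def2-TZVP//B3LYP-D3(BJ)/ma-def2-SVP (with p functions on hydrogen) in a conductor-like polarizable continuum model of water was 21.0 kcal/mol too low.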